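The 4-pyridyl member is drawn as `O=[C:7]1[CH2:9]/[C:5](=C/c2ccncc2)[O:2]1>>O=[C:7]=[CH2:9].C(c1ccncc1)=[C:5]=[O:2]`, and the trifluoromethoxy member as `O=[C:7]1[CH2:9]/[C:5](=C/OC(F)(F)F)[O:2]1>>O=[C:7]=[CH2:9].FC(F)(F)OC=[C:5]=[O:2]`. Taken from left to right as drawn, the one reaction is a [2+2] cycloreversion of a 4-alkylidene beta-lactone to two ketenes and so is the other.

The single change between the two structures is one group: the 4-pyridyl member carries a 4-pyridyl ring where the trifluoromethoxy member carries a trifluoromethoxy group. Each left-hand side is one molecule with a four-membered lactone ring and an exocyclic carbon-carbon double bond. The ring atoms in sequence are O2, C7, C9 and C5: C7 bears the carbonyl oxygen, C9 is a methylene carbon, and C5 bears the exocyclic double bond. Each right-hand side is two separate molecules: the unsubstituted ketene, which holds C7 and C9, and a substituted ketene, which holds C5 and O2. In both reactions C9-C5 breaks, C7-O2 breaks, and the ring is gone. C9-C7 rises to a double bond, and O2-C5 rises to a double bond. On the left-hand side the changed group is bonded to the exocyclic carbon, next to C5. The 4-pyridyl ring is attached there through a ring carbon, the trifluoromethoxy group through its oxygen. On the right-hand side the group sits on the terminal carbon of the substituted ketene, again next to C5.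

Which member has the lower, that is the more negative, reaction energy is said only for differences above 1.0 kcal/mol; reactants and products keep the structures optimised at B3LYP-D3(BJ)/def2-SVP, where their harmonic frequencies are computed as well; the four reaction energies are computed at B3LYP-D3(BJ)/def2-SVP for the gas phase; either member's reaction energy is a difference between the separate, relaxed molecules of the two sides: right-hand side less left-hand side; free energy is meant at 298.15 K, with each molecule as an ideal gas at 1 atm; one molecule ends as two in both reactions: translation and rotation are gained at the cost of vibration, a gain of entropy that the free energy counts and the electronic energy does not. The 4-pyridyl member has a reaction energy of 28.1 kcal/mol in electronic energy, the trifluoromethoxy member one of 34.7 kcal/mol; the two differ by 6.6 kcal/mol, with the 4-pyridyl member the lower. Taken in free energy, the reaction energy is 10.6 kcal/mol in the 4-pyridyl member's case and 17.4 kcal/mol in the trifluoromethoxy member's; the 4-pyridyl member's reaction energy is the lower of the two, by 6.8 kcal/mol. Subtracting the 4-pyridyl member's reaction energy from the trifluoromethoxy member's gives the energy of a formal exchange: the trifluoromethoxy member's reaction forwards, the 4-pyridyl member's backwards. As the kind of energy changes, the 4-pyridyl member's reaction energy shifts by -17.5 kcal/mol, the trifluoromethoxy member's by -17.3 kcal/mol; the difference reads +6.6 kcal/mol in electronic energy and +6.8 kcal/mol in free energy and so changes by 0.2 kcal/mol. From 40 reactions of this class 39 pairs were formed and counted: signs aside, the median is 17.1 kcal/mol for a reaction energy's shift and 0.3 kcal/mol for a difference's change, and 0.8 kcal/mol bounds the change in eight pairs out of ten; a lower member is named in electronic energy in 33 pairs; in free energy that member stays lower in 31, gives way in none, and the call is too close in 2; this pair was itself counted. For one more pair from the class, the difference in electronic energy serves as the estimate in free energy, to within 0.8 kcal/mol eight times out of ten; the ranking is kept in 31 of 33 ranked pairs; one reaction energy alone shifts by 17.1 kcal/mol in the median, at least double the 0.3 kcal/mol of a difference; the counts compare one setting with the other and give no verdict on the harmonic treatment. The rule, applied to this pair, misses by 0.2 kcal/mol, within the 0.8 kcal/mol allowed; the 4-pyridyl member stays the lower member, in electronic energy and in free energy.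

How often such an estimate holds was counted on some computed cases of the class; for further cases it may hold less often.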